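Take the drawing first: `CC/[N:4]=[C:7](\C)[O:3][C:5](=O)C(OC)OC>>CC[N:4]([C:7](C)=[O:3])[C:5](=O)C(OC)OC`. On the left, N4 carries an ethyl group and is double-bonded to C7. C7 carries a methyl group and O3, and O3 links on to C5, a carbonyl carbon whose other neighbour is a carbon bearing two methoxy groups. On the right, N4 carries the ethyl group, C5 and C7, and O3 stands on C7 alone. The carbonyl carbon C5 has moved from O3 to N4: N4-C5 forms and O3-C5 breaks. C7-O3 rises to a double bond, and C7-N4 drops to a single bond. The step drawn here, read from left to right, is a Mumm rearrangement.

What has to be known before any barrier can be quoted? First, where the structures come from. The saddle point and the minima on both sides were optimised at B3LYP-D3(BJ)/def2-SVP, and every other level here is a single point on those geometries. Then come the open questions. How high is the saddle point above the reactant? How much does that figure differ from one level to the next? Where does the product lie against the reactant?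

Unless the sentence names something else, read every energy as electronic energy at B3LYP-D3(BJ)/def2-SVP in the gas phase and every barrier as measured from the reactant at its lowest located minimum. The geometry's own level gives a 14.0 kcal/mol barrier at B3LYP-D3(BJ)/def2-SVP in the gas phase, in electronic energy, above the reactant at its lowest located minimum. Is that one figure all there is to know? A single point on the same structures yields an 18.5 kcal/mol barrier at M06-2X/def2-TZVP//B3LYP-D3(BJ)/def2-SVP in the gas phase, in electronic energy, above the reactant at its lowest located minimum. The next level in line assigns the step a 14.7 kcal/mol barrier at PBE0-D3(BJ)/def2-TZVP//B3LYP-D3(BJ)/def2-SVP in the gas phase, in electronic energy, above the reactant at its lowest located minimum. The two remaining levels share a functional and differ in basis set. The first of them gives a 15.8 kcal/mol barrier at ωB97X-D/6-311+G(d,p)//B3LYP-D3(BJ)/def2-SVP in the gas phase, in electronic energy, above the reactant at its lowest located minimum. The second gives a 16.5 kcal/mol barrier at ωB97X-D/def2-TZVP//B3LYP-D3(BJ)/def2-SVP in the gas phase, in electronic energy, above the reactant at its lowest located minimum.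

Now the product. The geometry's own level places it at a -23.2 kcal/mol reaction energy at B3LYP-D3(BJ)/def2-SVP in the gas phase, in electronic energy, between the reactant and the product, each at its lowest located minimum. The same pair of minima carries a -18.8 kcal/mol reaction energy at M06-2X/def2-TZVP//B3LYP-D3(BJ)/def2-SVP in the gas phase, in electronic energy, between the reactant and the product, each at its lowest located minimum. The next level assigns a -19.5 kcal/mol reaction energy at PBE0-D3(BJ)/def2-TZVP//B3LYP-D3(BJ)/def2-SVP in the gas phase, in electronic energy, between the reactant and the product, each at its lowest located minimum. For the two levels that share a functional, the calculation has a -21.2 kcal/mol reaction energy at ωB97X-D/6-311+G(d,p)//B3LYP-D3(BJ)/def2-SVP in the gas phase, in electronic energy, between the reactant and the product, each at its lowest located minimum and a -19.5 kcal/mol reaction energy at ωB97X-D/def2-TZVP//B3LYP-D3(BJ)/def2-SVP in the gas phase, in electronic energy, between the reactant and the product, each at its lowest located minimum.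

What remains is the size of each difference in the barrier, taken against the level of the geometry and in the same order. Set against B3LYP-D3(BJ)/def2-SVP, M06-2X/def2-TZVP//B3LYP-D3(BJ)/def2-SVP raises the barrier, counted from the reactant at its lowest located minimum, by 4.5 kcal/mol; both barriers are in electronic energy in the gas phase. For the next level, set against B3LYP-D3(BJ)/def2-SVP, PBE0-D3(BJ)/def2-TZVP//B3LYP-D3(BJ)/def2-SVP moves the barrier, counted from the reactant at its lowest located minimum, by 0.7 kcal/mol: the two values count as about the same; both barriers are in electronic energy in the gas phase. On the first of the remaining two, set against B3LYP-D3(BJ)/def2-SVP, ωB97X-D/6-311+G(d,p)//B3LYP-D3(BJ)/def2-SVP raises the barrier, counted from the reactant at its lowest located minimum, by 1.8 kcal/mol; both barriers are in electronic energy in the gas phase. On the second, set against B3LYP-D3(BJ)/def2-SVP, ωB97X-D/def2-TZVP//B3LYP-D3(BJ)/def2-SVP raises the barrier, counted from the reactant at its lowest located minimum, by 2.5 kcal/mol; both barriers are in electronic energy in the gas phase.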